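Look at the two structures with me, and begin where the forecaster began. The forecaster thought of the step as a ring expansion, from a three-membered ring to a five-membered one. Here is the reaction with its labels: `C[C:9]1([N:4]=[C:5]=O)N=[CH:7]1>>C[C:9]1=[N:4][C:5](=O)[CH:7]=N1`. What can you read off the drawing yourself? In the reactant `C[C:9]1([N:4]=[C:5]=O)[CH:7]=N1`, C9 carries a methyl group and the isocyanate nitrogen N4, and it sits in a three-membered ring with C7 and a ring nitrogen. C5 is the isocyanate carbon, bonded to N4 and to oxygen. In the product `C[C:9]1=[N:4][C:5](=O)[CH:7]=N1`, C5 is bonded to C7 and the ring has five atoms. So C9-C7 breaks and C5-C7 forms. The reacting atoms C9, N4, C5 and C7 make a ring of four atoms at the saddle point.

How did the forecaster reason toward numbers? The forecaster reasoned that the small ring would push toward opening. It reasoned that the new bond could only close once C5 had bent into reach of C7. The breaking of C9-C7 was therefore expected to be more advanced than the making of C5-C7. The forecaster pictured C9-C7 as stretched at the saddle point, and it pictured C5-C7 as still long there. On the position, the forecaster judged that the transition state would be central. And the height? The forecaster thought that opening a three-membered imine ring would be costly, and it expected the barrier to show that cost.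

Now to the calculation, geometry first. The saddle point shows 1.90 Å for C9-C7 and 2.48 Å for C5-C7 at the transition state. To go beyond distances you need a convention: bond orders are Wiberg bond orders in the IAO basis and charges are IAO charges, at B3LYP-D3(BJ)/def2-SVP on the data set's geometries. How far has each bond come? On the breaking bond, C9-C7 has made 55% of its change in bond order at the transition state. On the forming bond, C5-C7 has made 13% of its change in bond order. Set side by side, at the transition state, C5-C7 is less advanced than C9-C7. And over both, on average the two forming and breaking bonds stand at 34% of their change in bond order at the transition state. The two other bonds of the four-membered ring have their numbers too: the calculation gives a bond order of 1.67 for C5-N4 and a bond order of 1.15 for C9-N4. What about charge? The calculation puts a charge of -0.23 e on C7 and a charge of 0.55 e on C5.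

Next the energies, and again a convention comes before them: energies are given in electronic energy at B3LYP-D3/TZVP in the gas phase, unless something else is named, and a barrier is counted from the reactant as the data set optimised it on its own. The RGD1 data set gives the energies, at B3LYP-D3/TZVP; ours, on the set's geometries, are the bond orders and charges, at B3LYP-D3(BJ)/def2-SVP; the set assigned the saddle point to this reaction with a trained classifier, and it reports no path followed from it at a DFT level. The data set lists this step in the opposite direction: the side told here as the reactant is the one that it lists as the product, and the barrier told here is counted from the data set's own energies of the saddle point and of that side. How high is the climb? The calculation gives a barrier of 45.9 kcal/mol in electronic energy at B3LYP-D3/TZVP in the gas phase (above the reactant as the data set optimised it on its own). Between the two sides it gives a -20.9 kcal/mol reaction energy in electronic energy at B3LYP-D3/TZVP in the gas phase (between the molecules of the two sides, each as the data set optimised it on its own). For the way back it gives a reverse barrier in electronic energy at B3LYP-D3/TZVP in the gas phase (above the product as the data set optimised it on its own) that comes to 66.8 kcal/mol.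

Now go through the items one by one with me. On the breaking bond: the blind forecast of 1.95 Å for C9-C7 at the transition state was 0.05 Å too long, which counts as a hit. On the forming bond: the forecast of 2.15 Å for C5-C7 was 0.33 Å too short. On the position of the saddle point: the blind forecast that the transition state would be central does not hold: the transition state is early. On the height: the blind forecast of 30.0 kcal/mol for the barrier in electronic energy at B3LYP-D3/TZVP in the gas phase (above the reactant as the data set optimised it on its own) was 15.9 kcal/mol too low.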